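`O=c1o[cH:2][cH:5][cH:7][c:1]1Cl.O=[N+]([O-])c1ccc([C:9]#[CH:8])cc1>>O=C1O[C@@H:2]2[CH:5]=[CH:7][C@@:1]1(Cl)[C:9](c1ccc([N+](=O)[O-])cc1)=[CH:8]2`

`O=c1o[cH:2][cH:5][cH:7][c:1]1Cl.[CH:9]#[CH:8]>>O=C1O[C@@H:2]2[CH:5]=[CH:7][C@@:1]1(Cl)[CH:9]=[CH:8]2`

Each of the two reactions drawn here, read from left to right, is a Diels-Alder reaction of a 2-pyrone with an alkyne.

What stays the same in the 4-nitrophenyl member and the hydrogen member is the diene, `O=c1o[cH:2][cH:5][cH:7][c:1]1Cl`, and the pair of atoms it offers to the alkyne. This pyrone is a six-membered ring holding one oxygen atom, with a carbonyl group beside that oxygen. C1 is bonded to the carbonyl carbon and bears chlorine; C2 is bonded to the ring oxygen and bears hydrogen; C7 and C5 link C1 to C2 along the remaining side of the ring. The alkyne of the 4-nitrophenyl member is `O=[N+]([O-])c1ccc([C:9]#[CH:8])cc1`, and that of the hydrogen member is ethyne, `[CH:9]#[CH:8]`.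

In both reactions two bonds form, C1-C9 and C2-C8, and no bond breaks as drawn. C5-C2 and C1-C7 each drop to a single bond, and C7-C5 rises to a double bond. The triple bond C9-C8 of the alkyne stands as a double bond in the product.

The one group that is changed sits on C9, an atom that gains a bond. There, the 4-nitrophenyl member carries a benzene ring with a nitro group para to the alkyne, and the hydrogen member carries hydrogen. C8 bears hydrogen in both.

Each product is a bridged bicycle with C1 and C2 as bridgeheads, C1 still bearing chlorine. Three bridges of two atoms each join them: C7 and C5, C9 and C8, and the carbonyl carbon with the ring oxygen.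

Which barrier is the lower is said only for gaps over 1.0 kcal/mol; one set of geometries, from B3LYP-D3(BJ)/def2-SVP, serves both levels; every barrier below is an electronic energy in the gas phase; the zero of both barriers is the separated molecules.

The 4-nitrophenyl member's barrier stands at 12.3 kcal/mol and the hydrogen member's at 17.9 kcal/mol at B3LYP-D3(BJ)/def2-SVP; the gap is 5.6 kcal/mol, and the lower barrier is the 4-nitrophenyl member's.

For the 4-nitrophenyl member the barrier at ωB97M-V/def2-TZVP is 20.6 kcal/mol, for the hydrogen member it is 21.9 kcal/mol: the two lie 1.3 kcal/mol apart, and the 4-nitrophenyl member has the lower barrier.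

With the change of level the 4-nitrophenyl member's barrier moves by +8.3 kcal/mol and the hydrogen member's by +4.0 kcal/mol; the hydrogen member's barrier less the 4-nitrophenyl member's makes a gap of +5.6 kcal/mol before the change and of +1.3 kcal/mol after, a move of 4.3 kcal/mol.

For the 533 pairs counted in this class, which 315 reactions make up, the same change of level moves a barrier by 4.6 kcal/mol in the median and a pair's gap by 0.6 kcal/mol, sizes without sign; eight of ten gaps move by 1.4 kcal/mol or less; 344 of the pairs have a gap that is called at B3LYP-D3(BJ)/def2-SVP: at ωB97M-V/def2-TZVP the order is kept in 251 of these, turned round in 14 and too close to call in 79; this pair is one of those counted.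

Should a further pair of this class come up, the gap at ωB97M-V/def2-TZVP is usually found within 1.4 kcal/mol of the gap at B3LYP-D3(BJ)/def2-SVP; against a gap's 0.6 kcal/mol, a barrier's own median move is 4.6 kcal/mol: twice as much or more; these numbers are on the change of level alone, not on how true either level is.

This pair's gap moves by 4.3 kcal/mol, beyond the allowance of 1.4 kcal/mol; the pair's order holds: the 4-nitrophenyl member has the lower barrier at B3LYP-D3(BJ)/def2-SVP and at ωB97M-V/def2-TZVP.

How often such an estimate holds was counted on some computed cases of the class; for further cases it may hold less often.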